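Notes to self on the methyl-for-hydroperoxy swap, `O=[C:5](O)[CH3:6].O[OH:8]>>[CH4:6].O=[C:5](O)[O:8]O`. The forecaster's first thought was that a four-centre exchange like this should cost a great deal. The forecaster reasoned that a carbon-carbon sigma bond would have to be cleaved with no catalyst, no ionic stabilisation and no solvent. It reasoned that the small ring of reacting atoms would be an awkward arrangement to reach. The forecaster argued that the methyl group should be a very poor leaving group, because it would have to take on carbanion-like character before the proton reaches it. The forecaster thought the carboxyl carbon would be only weakly electrophilic, since the hydroxyl group should donate into it. The forecaster judged the hydroperoxide oxygen to be a middling nucleophile while it carries its proton. None of this, in the forecaster's view, would help the barrier, which was expected to be very high.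

On geometry, the forecaster expected the carbon-carbon bond to be strongly stretched, since the methyl carbon would have to turn its lobe away from the carboxyl carbon and towards the incoming hydrogen. The forecaster pictured the hydrogen sitting between oxygen and carbon, with the oxygen-hydrogen bond expected to be clearly lengthened. The forecaster assumed that the overall energy change would be small and that it should push the transition state to neither side. With both breaking bonds expected to be substantially but not completely cleaved, the forecaster concluded that the transition state would be central.

What I can read off the drawings myself. The reactants are `O=[C:5](O)[CH3:6]` and `O[OH:8]`; the products are `[CH4:6]` and `O=[C:5](O)[O:8]O`. C6-C5 breaks and O8-H8 breaks. C5-O8 forms and C6-H8 forms. The reacting atoms C5, C6, H8 and O8 make a ring of four atoms at the transition state.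

Bond orders (Wiberg, IAO basis) and IAO charges are ours, at B3LYP-D3(BJ)/def2-SVP on the geometries of the RGD1 data set. The saddle point and the energies are that set's own: electronic energies at B3LYP-D3/TZVP in the gas phase, each side as the set optimised it, each molecule on its own. The set assigned the saddle point to this reaction with a trained classifier, and it reports no path followed from it at a DFT level.

Geometry comes ahead of the energies in these notes. For the carbon-carbon bond the optimised saddle point has C6-C5 measuring 1.93 Å at the transition state. On that distance: the forecast of 2.00 Å for C6-C5 came out 0.07 Å too long, which counts as a hit. The bond from the peroxide oxygen to its hydrogen is next, and the same structure shows O8-H8 measuring 1.32 Å. The forecast of 1.25 Å for O8-H8 came out 0.07 Å too short, which counts as a hit. For completeness, the two forming contacts appear as C6-H8 measuring 1.33 Å and C5-O8 measuring 1.74 Å.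

Now the bond orders, to see what the electrons say about the same picture. The two breaking bonds carry a bond order of 0.43 for C6-C5 and a bond order of 0.30 for O8-H8. The forming pair compare like this: the bond order of C6-H8 at the transition state, 0.38, is smaller than that of C5-O8, 0.49. Turned into shares of each bond's change, C6-C5 has made 56% of its change in bond order at the transition state, and O8-H8 has made 65% of its change in bond order. For the new bonds, C6-H8 has made 39% of its change in bond order, and C5-O8 has made 46% of its change in bond order. One pairwise statement is available, for the two bonds at O8: at the transition state, C5-O8 is less advanced than O8-H8. Over the whole ring, on average the four forming and breaking bonds stand at 52% of their change in bond order at the transition state. As to where the saddle point sits between the two sides, the blind forecast that the transition state would be central holds: the saddle point is central.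

Energies close the notes. Between the two sides the data set has a reaction energy that comes to -9.1 kcal/mol. The way back from methane and the peroxy acid shows a reverse barrier of 78.0 kcal/mol above the separate products. In the forward direction the calculation gives a barrier of 68.9 kcal/mol above the separate reactants. For my calibration record, the blind forecast of 85.0 kcal/mol for the barrier came out 16.1 kcal/mol too high.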